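Here is the step on the board, class: `CC(C)C[C:7]1=[C:6](C)[CH2:4][O:1][C:8](=O)[CH2:9]1>>CC(C)C[C:7]([C:6](C)=[CH2:4])=[CH2:9].O=[C:8]=[O:1]`.

The forecaster's first thought was that this ring would open in a single event. Before we follow that thought, read the drawing with me. Walk round the ring: C7, C6, C4, O1, C8, C9, six atoms, closing back onto C7. C6 carries a methyl group, C7 carries an isobutyl group, and C8 carries the carbonyl oxygen. C4-O1 breaks and C9-C8 breaks. C9-C7 and C6-C4 each rise to a double bond, O1-C8 rises to a double bond, and C7-C6 drops to a single bond. C8 departs with both of its oxygens as carbon dioxide, and C4, C6, C7 and C9 remain as the diene.

The step drawn here, read from left to right, is a retro-hetero-Diels-Alder loss of carbon dioxide from a 3,6-dihydro-2-pyranone to a diene.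

What would you guess for the height of the climb? The forecaster expected carbon dioxide to be an exceptionally stable fragment to release. It reasoned that this should help the barrier. It also argued that two single bonds would have to break at once, and that this should still cost a good deal of energy.

And the two breaking bonds, how would they look at the saddle point? The forecaster reasoned that C4-O1 should be helped by the oxygen lone pairs and by the allyl system taking shape beside it. It judged C9-C8 to be the stiffer and more purely covalent bond, and it expected that bond to be the longer of the two at the saddle point.

Where on the path would the saddle point lie? The forecaster assumed a step close to thermoneutral. It reasoned that both bonds would have to stretch before the new double bonds gain strength, and it concluded that the transition state should lie midway along the path.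

Now let us turn to the calculation. The saddle point it locates has a single imaginary frequency of 495i cm-1. Take the carbon-carbon bond you watched in the ring: the path opens with C9-C8 at 1.52 Å at the reactant end of the path and arrives at C9-C8 at 1.74 Å at the transition state. The forecast of 2.30 Å for C9-C8 is 0.56 Å longer than the calculated value.

What about the carbon-oxygen bond? Here the path starts from C4-O1 at 1.43 Å at the reactant end of the path and comes to C4-O1 at 2.21 Å at the transition state. The forecast of 2.05 Å for C4-O1 is 0.16 Å shorter than the calculated value.

Lengths are one measure, and electrons give you another. Bond orders are Wiberg bond orders in the IAO basis and charges are IAO charges, at B3LYP-D3(BJ)/def2-SVP. The bonds of the products are taking shape at the saddle point, with a C9-C7 bond order of 1.26 at the transition state, a C6-C4 bond order of 1.50 and an O1-C8 bond order of 1.51. The remaining ring bond shows a C7-C6 bond order of 1.34. Next, the bonds that break: the same structure carries a C9-C8 bond order of 0.64 and a C4-O1 bond order of 0.27.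

How far along is that? C9-C8 has made 33% of its change in bond order, and C4-O1 has made 71% of its change in bond order. The two breaking bonds have made 52% of their change in bond order on average, and the two bonds are assigned a synchronicity of 0.64 at the transition state. The blind forecast that the transition state would be central holds: the transition state is central.

Now you can follow the motion itself. Along the path the bonds change in one stage, and along the path C4-O1 changes before C9-C8. C9-C8 makes up 53% of the stretching of the two breaking bonds in the imaginary mode, and C4-O1 makes up 47% of the stretching of the two breaking bonds in the imaginary mode.

What happens to the charges on the atoms of the departing fragment? The path takes you from O1 with a charge of -0.33 e at the reactant end of the path to O1 with a charge of -0.44 e at the transition state. On the neighbouring carbon it runs from C8 with a charge of 0.52 e at the reactant end of the path to C8 with a charge of 0.53 e at the transition state.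

That leaves the energies, so here is how they are counted. Energies are given in electronic energy at ωB97M-V/def2-TZVP//B3LYP-D3(BJ)/def2-SVP in the gas phase, unless something else is named, and a barrier is counted from the reactant at its lowest located minimum. Across the whole step, the calculation arrives at a reaction energy in electronic energy between the separate, relaxed molecules of the two sides at ωB97M-V/def2-TZVP//B3LYP-D3(BJ)/def2-SVP in the gas phase that comes to 3.5 kcal/mol.

And how high is the climb you were asked to guess? The calculation puts the step at a barrier of 44.9 kcal/mol in electronic energy above the reactant at its lowest located minimum at ωB97M-V/def2-TZVP//B3LYP-D3(BJ)/def2-SVP in the gas phase. The blind forecast of 38.0 kcal/mol for the barrier in electronic energy above the reactant at its lowest located minimum at ωB97M-V/def2-TZVP//B3LYP-D3(BJ)/def2-SVP in the gas phase lies 6.9 kcal/mol under the calculated value.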